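How far does the barrier of this one step differ from one level of theory to the next?

Start with the drawing, `FC(F)(F)O[C:9](/[CH:6]=[CH:5]/CCC[CH:7]=[CH2:2])=[CH2:8]>>FC(F)(F)O[C:9]1=[CH:6][C@H:5]2CCC[C@@H:7]2[CH2:2][CH2:8]1`, and with what sits on the reacting atoms. C9 carries an oxygen that bears the trifluoromethyl group. C9 is also joined by a double bond to the methylene end C8 and by a single bond to C6, and C6 is double-bonded to C5. C5 carries a chain of three methylene groups that leads to C7, and C7 is double-bonded to the methylene end C2.

Two bonds form, C5-C7 and C8-C2. C6-C9 rises to a double bond, while C5-C6, C9-C8 and C7-C2 each drop to a single bond. The drawn product has a six-membered ring of C9, C6, C5, C7, C2 and C8, fused to a five-membered ring that holds the three methylene groups.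

As drawn, from left to right, this step is an intramolecular Diels-Alder reaction.

The reactant, the saddle point and the product were optimised at B3LYP-D3(BJ)/def2-SVP, and every other level here is a single point on those geometries. The ring fusion at the saddle point is trans: the two rings meet at a reacting carbon-carbon bond, and the two atoms on its carbons that lie in neither ring are on opposite sides of that bond.

How high is the barrier at the level of those geometries? How far does that number differ at each other level, and what is the reaction energy beside it?

Energies are given in electronic energy at B3LYP-D3(BJ)/def2-SVP in the gas phase, unless something else is named, and a barrier is counted from the reactant at its lowest located minimum. For this step, the calculation arrives at a 22.2 kcal/mol barrier in electronic energy above the reactant at its lowest located minimum at B3LYP-D3(BJ)/def2-SVP in the gas phase. The two ends of the path are separated by a reaction energy in electronic energy between the separate, relaxed molecules of the two sides at B3LYP-D3(BJ)/def2-SVP in the gas phase that comes to -33.7 kcal/mol.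

Now the single points, one level at a time. The next level yields a 22.9 kcal/mol barrier in electronic energy above the reactant at its lowest located minimum at PBE0-D3(BJ)/def2-TZVP//B3LYP-D3(BJ)/def2-SVP in the gas phase. Alongside it stands a reaction energy in electronic energy between the separate, relaxed molecules of the two sides at PBE0-D3(BJ)/def2-TZVP//B3LYP-D3(BJ)/def2-SVP in the gas phase that comes to -39.5 kcal/mol. Going from B3LYP-D3(BJ)/def2-SVP to PBE0-D3(BJ)/def2-TZVP//B3LYP-D3(BJ)/def2-SVP, in electronic energy in the gas phase, moves the barrier, counted from the reactant at its lowest located minimum, by 0.6 kcal/mol, which counts as about the same.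

Another functional with its own basis set brings a 24.1 kcal/mol barrier in electronic energy above the reactant at its lowest located minimum at M06-2X/6-31G(d)//B3LYP-D3(BJ)/def2-SVP in the gas phase. Its partner for the two ends is a reaction energy in electronic energy between the separate, relaxed molecules of the two sides at M06-2X/6-31G(d)//B3LYP-D3(BJ)/def2-SVP in the gas phase that comes to -39.5 kcal/mol. Going from B3LYP-D3(BJ)/def2-SVP to M06-2X/6-31G(d)//B3LYP-D3(BJ)/def2-SVP, in electronic energy in the gas phase, raises the barrier, counted from the reactant at its lowest located minimum, by 1.9 kcal/mol.

The last two levels share one functional and differ in basis set. With the basis set of the geometries, the step has a 25.8 kcal/mol barrier in electronic energy above the reactant at its lowest located minimum at ωB97X-D/def2-SVP//B3LYP-D3(BJ)/def2-SVP in the gas phase. For the two ends, this pairs with a reaction energy in electronic energy between the separate, relaxed molecules of the two sides at ωB97X-D/def2-SVP//B3LYP-D3(BJ)/def2-SVP in the gas phase that comes to -42.0 kcal/mol. Going from B3LYP-D3(BJ)/def2-SVP to ωB97X-D/def2-SVP//B3LYP-D3(BJ)/def2-SVP, in electronic energy in the gas phase, raises the barrier, counted from the reactant at its lowest located minimum, by 3.6 kcal/mol.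

The other basis set brings a 28.1 kcal/mol barrier in electronic energy above the reactant at its lowest located minimum at ωB97X-D/6-311+G(d,p)//B3LYP-D3(BJ)/def2-SVP in the gas phase. Beside it comes a reaction energy in electronic energy between the separate, relaxed molecules of the two sides at ωB97X-D/6-311+G(d,p)//B3LYP-D3(BJ)/def2-SVP in the gas phase that comes to -37.3 kcal/mol. Going from B3LYP-D3(BJ)/def2-SVP to ωB97X-D/6-311+G(d,p)//B3LYP-D3(BJ)/def2-SVP, in electronic energy in the gas phase, raises the barrier, counted from the reactant at its lowest located minimum, by 5.8 kcal/mol.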